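Student: How high is the barrier of this step, and what does its transition state look like, if one starts from the structures alone?

Tutor: Let us begin with what the forecaster could see, and what not. The forecaster saw the two structures, the bonds that change, the level and the medium, and it saw no number from the calculation. The step as drawn runs `C/[N:5]=[CH:1]/[CH:6]=[CH:3]\[O:8][C:7](=O)C1CCCC1>>C[N:5](/[CH:1]=[CH:6]\[CH:3]=[O:8])[C:7](=O)C1CCCC1`. On the left, N5 carries a methyl group and is double-bonded to C1. C1 is joined by a single bond to C6, C6 is double-bonded to C3, and C3 is bonded to O8. O8 is the single-bonded oxygen of an ester group, whose carbonyl carbon C7 also carries a cyclopentane ring. On the right, C7 is bonded to N5 and forms part of an amide, and the chain ends in an aldehyde at C3. N5-C7 forms and O8-C7 breaks. Along the chain, C1-C6 rises to a double bond, C3-O8 rises to a double bond, N5-C1 drops to a single bond and C6-C3 drops to a single bond. As drawn, from left to right, this step is a 1,5-shift of an acyl group from oxygen to nitrogen.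

Now the forecast. The forecaster reasoned that the lone pair on N5 would attack C7 as the old bond to O8 stretched. It thought that C7 would have to become roughly tetrahedral at the saddle point. The forecaster concluded that both bonds would be partly made there, and it expected a central transition state. It also expected the new bond to be a little longer than the stretched old one. For the height of the climb, the forecaster argued that the step would have to disrupt the conjugation of the ester group. It reasoned that the chain would have to bend into a ring, and it judged a neutral imine nitrogen to be only a moderate nucleophile. The forecaster inferred its figure for the barrier from these costs.

Student: What does the calculation give for the energy?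

Tutor: One convention comes before any energy. Barriers are counted from the minimum at the reactant end of the path; unless something else is named they are given in electronic energy, in the gas phase, at ωB97M-V/def2-TZVP//B3LYP-D3(BJ)/def2-SVP. For the step as a whole, the calculation arrives at a reaction energy in electronic energy between the minima at the two ends of the path at ωB97M-V/def2-TZVP//B3LYP-D3(BJ)/def2-SVP in the gas phase that comes to -5.9 kcal/mol. Between the two ends stands the saddle point, with a barrier in electronic energy above the minimum at the reactant end of the path at ωB97M-V/def2-TZVP//B3LYP-D3(BJ)/def2-SVP in the gas phase that comes to 9.2 kcal/mol. The blind forecast of 27.0 kcal/mol for the barrier in electronic energy above the minimum at the reactant end of the path at ωB97M-V/def2-TZVP//B3LYP-D3(BJ)/def2-SVP in the gas phase came out 17.8 kcal/mol too high.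

Student: And the two bonds at the saddle point?

Tutor: Take the new bond, beginning from the product. The product structure has N5-C7 at 1.42 Å at the product end of the path. The optimised saddle point has N5-C7 at 1.88 Å at the transition state. The forecast of 1.95 Å for N5-C7 came out 0.07 Å too long, which counts as a hit.

Now the oxygen side, beginning from the ester. The ester has O8-C7 at 1.39 Å at the reactant end of the path. The saddle point has O8-C7 at 1.58 Å at the transition state. The forecast of 1.75 Å for O8-C7 came out 0.17 Å too long.

Student: How far have the bonds come by then, and where does the charge stand?

Tutor: Two definitions are needed for that. By bond order is meant the Wiberg bond order in the IAO basis, by charge the IAO charge, at B3LYP-D3(BJ)/def2-SVP. The pair that forms and breaks shows a bond order of 0.44 for N5-C7 at the transition state and a bond order of 0.65 for O8-C7. Along the chain, the two bonds that gain order show a bond order of 1.22 for C1-C6 and a bond order of 1.26 for C3-O8. The two that lose order show a bond order of 1.66 for N5-C1 and a bond order of 1.56 for C6-C3.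

For the charges, compare each atom at the two points. The nitrogen has a charge of -0.27 e on N5 at the reactant end of the path and a charge of -0.18 e on N5 at the transition state. The oxygen has a charge of -0.33 e on O8 at the reactant end of the path and a charge of -0.36 e on O8 at the transition state. The acyl carbon has a charge of 0.53 e on C7 at the reactant end of the path and a charge of 0.50 e on C7 at the transition state.

That leaves the look of the transition state as a whole. N5-C7 stands at 41% of its change in bond order. O8-C7 stands at 33% of its change in bond order. On average the two forming and breaking bonds stand at 37% of their change in bond order. The calculation assigns the step a synchronicity of 0.89 at the transition state. The blind forecast that the transition state would be central does not hold: this is an early transition state.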